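At the reactant end of the path, before any bond has started to change, there is one molecule: two benzene rings joined by a single carbon-carbon bond, with a nitro group on one ring and an isocyano group on the other. Drawn with the reacting atoms labelled, it is `O=[N+]([O-])c1ccc(-c2ccc[c:7]([N+:3]#[C-:9])c2)cc1`. At the other end of the path stands `O=[N+]([O-])c1ccc(-c2ccc[c:7]([C:9]#[N:3])c2)cc1`. The step drawn here, read from left to right, is a rearrangement of an isocyanide to a nitrile. The two structures hold the same atoms, and the nitro group, the bond between the rings and both rings themselves are drawn alike on the two sides. The whole difference lies at three atoms. C7 is a carbon of the ring that carries the isocyano group. In the reactant C7 is bonded to N3, which carries a formal positive charge, and N3 is joined by a triple bond to C9, the terminal atom, which carries a formal negative charge. In the product C7 is bonded to C9, C9 stands between C7 and N3, and N3 is the terminal atom. Neither of these two atoms carries a formal charge on the product side, where they make up a cyano group on the ring position that held the isocyano group. A triple bond between the two atoms is drawn on both sides. Two bonds change in the same step: C7-C9 forms and C7-N3 breaks. C9 and N3 bear no further group on either side, and C7 keeps its two ring bonds. Each of the two ring neighbours of C7 carries a hydrogen atom. One ring carbon separates C7 from the carbon that bears the second ring, which places the reacting group meta to the bond between the rings. On the second ring the nitro group stands para to that same bond, on the ring that holds none of the reacting atoms. Both rings are six-membered, in the reactant and in the product alike.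

Counted from the minimum at the reactant end of the path, the energies are electronic, at B3LYP-D3(BJ)/def2-SVP in the gas phase; how far a bond has come is measured by the share made of its change in Wiberg bond order from end to end of the path. This step's barrier is 42.2 kcal/mol and its reaction energy -19.1 kcal/mol. The saddle point in numbers: C7-C9 1.64 Å (bond order 0.68) and C7-N3 1.78 Å (bond order 0.45). There the two forming and breaking bonds have come 60% of their way on the mean; in its class, 195 steps computed alike, the median is 61% and eight of ten lie between 53% and 62%: this step lies inside that span. Over 87 classes computed alike the classes' saddle points lie at a median of 27% in the most downhill third of the classes, by their median reaction energies (-107.9 kcal/mol to -31.5 kcal/mol), of 39% in the middle third and of 51% in the third at the uphill end (-9.5 kcal/mol to +39.7 kcal/mol); this step's class, at -19.3 kcal/mol, stands in the middle third; for related steps textbooks know this direction, the more downhill the earlier the saddle point, as the Hammond postulate. Within 8 points of the median of this step's class: there lie eight of ten or more of its steps, and so much a next step of the class has to allow for.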